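Notes to self, starting at the reacting atoms of `COC(=O)C1(C(=O)OC)C[CH:1]([Se@@:7](C)=[O:8])[CH2:5]1`. The four-membered carbocycle has C1 and C5 as neighbours. C1 bears one hydrogen and Se7, and Se7 bears a methyl group and O8, drawn doubly bonded, with a stereo mark on selenium. C5 bears two hydrogens, one of them named H5. Beyond C5 sits the ring carbon with two methyl ester groups on it. Beyond C1 sits an unlabelled methylene carbon, which closes the ring to that same ester-bearing carbon.

The step as drawn: `COC(=O)C1(C(=O)OC)C[CH:1]([Se@@:7](C)=[O:8])[CH2:5]1>>COC(=O)C1(C(=O)OC)C[CH:1]=[CH:5]1.C[Se:7][OH:8]`.

As drawn, from left to right, this step is a selenoxide syn elimination.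

H5 sits on C5, O8 sits on Se7, and Se7 sits on C1, the ring neighbour of C5. The hydrogen passes from carbon to oxygen: H5-O8 forms and H5-C5 breaks. C1-Se7 breaks as well, which takes the selenium group off the ring. C5-C1 rises to a double bond, and the ring in `COC(=O)C1(C(=O)OC)[CH:5]=[CH:1]C1` is now a cyclobutene, with C1 and C5 each bearing one hydrogen. The selenium fragment comes away as a separate molecule, `C[Se:7][OH:8]`, where O8 bears the former H5 and the selenium-oxygen bond is drawn single.

Geometries from B3LYP-D3(BJ)/def2-SVP; on them electronic energies in the gas phase, barriers from the reactant at its lowest located minimum.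

+1.3 kcal/mol: by so much this step's barrier moves from B3LYP/def2-SVP, 20.8 kcal/mol, to B3LYP-D3(BJ)/def2-SVP, 22.1 kcal/mol.

In its class the 151 steps computed alike have a median move of +0.8 kcal/mol; eight of ten moves range from +0.1 kcal/mol to +1.9 kcal/mol: this step lies inside that span.

A median move of +0.8 kcal/mol is less than the scatter around it: the allowance counts for more than the median; the barrier at B3LYP-D3(BJ)/def2-SVP of a next step computed alike is estimated by its barrier at B3LYP/def2-SVP with the class's median added, give or take 1.1 kcal/mol: among the steps counted the allowance covered eight of ten or more.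

With no median added, this step's two barriers, 20.8 kcal/mol and 22.1 kcal/mol, are 1.3 kcal/mol apart; with the median added the sum reads 21.6 kcal/mol and misses by 0.5 kcal/mol: within the allowance.

This step is one of the 151 steps counted.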